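Notes to self on one step. Reactant end of the path, both molecules as drawn, every bond in its starting place: `[H]/N=[C:2](\C)[N+:7]([O-:1])=[CH2:6].C=[CH2:4]>>[OH:1][N:7]=[CH2:6].[H]/N=[C:2](\C)[CH:4]=C`.

Left side. In `[H]/N=[C:2](\C)[N+:7]([O-:1])=[CH2:6]`, C2 has three neighbours: a methyl carbon, an imine nitrogen that carries its own hydrogen, and N7. N7 bears the formal positive charge. It holds O1, which bears the formal negative charge, and it has a double bond to the methylene carbon C6. The other molecule is plain ethene, `C=[CH2:4]`, and the label picks out one carbon, C4; I call one of its two hydrogens H4.

Right side. In `[OH:1][N:7]=[CH2:6]`, N7 has two neighbours, C6 through the double bond and O1 through a single bond, and O1 carries the former H4 as a hydroxyl group. Both formal charges are gone from this molecule. In `[H]/N=[C:2](\C)[CH:4]=C`, C2 keeps its methyl carbon and its imine nitrogen, and its third neighbour is now C4. C4 has one hydrogen left and keeps the double bond to the other ethene carbon.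

Bookkeeping: C2-C4 forms, O1-H4 forms, C2-N7 breaks, C4-H4 breaks. Each molecule hands something across: ethene gives H4 to O1, and the other molecule gives the C2 fragment to C4.

Open points to settle. How many stages does the path have? Where on it does the transition state lie, and how high is it? Do the bonds change together or one after the other?

Conventions, so that I can read these notes later. Unless something else is named, an energy here is an electronic energy at B3LYP-D3(BJ)/def2-SVP in the gas phase, and a barrier is counted from the complex of the two partners. By bond order is meant the Wiberg bond order in the IAO basis, by charge the IAO charge.

Shape of the whole thing: the path has a single stage. For the saddle point, the transition state lies at 38% of the stretch of the path in which the bonds change, and judged by how far the bond changes have come, the transition state is central. The climb to it comes out as a barrier in electronic energy above the complex of the two partners at B3LYP-D3(BJ)/def2-SVP in the gas phase that comes to 53.5 kcal/mol. Next to that stands a barrier in electronic energy above the complex of the two partners at ωB97M-V/def2-TZVP//B3LYP-D3(BJ)/def2-SVP in the gas phase that comes to 55.4 kcal/mol.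

Now the two atoms that change hands. Where does H4 stand between C4 and O1, and where does C2 stand between N7 and C4? 50% into the stretch of the path in which the bonds change, the electronic energy at B3LYP-D3(BJ)/def2-SVP in the gas phase stands at 47.9 kcal/mol above the complex of the two partners; C2-C4 is 1.77 Å long (bond order 0.74), O1-H4 is 1.01 Å long (0.70), C2-N7 is 1.60 Å long (0.68), C4-H4 is 1.74 Å long (0.12).

On to the order of events, with each bond taken on its own. Along the path C4-H4 and C2-C4 change together, and along the path C4-H4 and O1-H4 change together. The bond to compare against these is C2-N7. Along the path C2-N7 lags behind C2-C4, and along the path C2-N7 lags behind O1-H4. Likewise, along the path C2-N7 lags behind C4-H4. For a position on the path, C2-C4 is half changed at 38% of the stretch of the path in which the bonds change, and C2-N7 is half changed at 71% of that stretch.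

One more place to look: what is left of C2-N7 at the close of the stretch, and what do the two new bonds look like there? 100% into the stretch of the path in which the bonds change, the electronic energy at B3LYP-D3(BJ)/def2-SVP in the gas phase stands at 12.5 kcal/mol above the complex of the two partners; C2-C4 is 1.51 Å long (bond order 1.00), O1-H4 is 0.98 Å long (0.81), C2-N7 is 2.12 Å long (0.15), C4-H4 is 2.24 Å long (0.03). At 100% of that stretch the path is not yet at its end: the energy there lies 23.7 kcal/mol above the minimum at the product end of the path. Overall, the calculation gives a -11.2 kcal/mol reaction energy in electronic energy between the minima at the two ends of the path at B3LYP-D3(BJ)/def2-SVP in the gas phase.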